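We start at the reactant end of the path, with the left-hand structure on the board, and the whole step reads `C[C:6](C)=[N+:4](C1CC1)[B-:2](F)(F)[CH2:7][CH:5]=[CH2:3]>>C[C:6](C)([CH2:3][CH:5]=[CH2:7])[N:4](C1CC1)[B:2](F)F`. The step drawn here, read from left to right, is a transfer of the allyl group from boron to the imine carbon within the adduct of an allylborane with an imine, over a ring of six, giving an aminoborane.

Let us walk round the left-hand side slowly. B2 carries two fluorines and a formal negative charge, and it holds the allyl chain through the methylene C7. From C7 the chain runs on to C5, and a double bond joins C5 to the terminal methylene C3. N4 carries a formal positive charge; it is bound to B2, to a ring of three carbons, and by a double bond to C6. C6 holds two methyl groups. Going round from C3 through C5, C7, B2 and N4 to C6, we count six atoms, and C3 and C6 stand at the two ends of that count.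

Now the right-hand side. C3-C6 forms and C7-B2 breaks. N4-C6 drops to a single bond, C3-C5 drops to a single bond, and C5-C7 rises to a double bond. The formal charges on B2 and N4 are gone. Open for us are the height of the barrier and the place of the transition state on the path.

For the numbers, here the level is B3LYP-D3(BJ)/def2-SVP in the gas phase, energies are told in electronic energy and a barrier is measured from the minimum at the reactant end of the path, save where something else is named. Also, by bond order is meant the Wiberg bond order in the IAO basis.

Let us put our attention on C3 and C6, the pair that has to bond, and on C7 where it holds to B2. 2% into the stretch of the path in which the bonds change, the electronic energy at B3LYP-D3(BJ)/def2-SVP in the gas phase stands at 3.9 kcal/mol above the minimum at the reactant end of the path; C3-C6 is 2.89 Å long (bond order 0.03), C7-B2 is 1.66 Å long (0.83).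

How high does the path stand at the saddle point for C3-C6 and C7-B2? The climb comes out as a barrier of 15.1 kcal/mol above the minimum at the reactant end of the path, in electronic energy at B3LYP-D3(BJ)/def2-SVP in the gas phase. Beside it, on the same saddle point of C3-C6 and C7-B2, stands a barrier of 19.4 kcal/mol above the minimum at the reactant end of the path, in electronic energy at ωB97M-V/def2-TZVP//B3LYP-D3(BJ)/def2-SVP in the gas phase.

Where along the stretch in which C3-C6 forms and C7-B2 breaks does the transition state lie? 54% of the stretch of the path in which the bonds change lies before the transition state. And how far have the changes at C3-C6 and C7-B2 come there? Judged by how far the bond changes have come at the transition state, 45% on average (under 40% early, over 60% late), the transition state is central; the per cent of the stretch says where it lies on the way, which is another measure.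

At that saddle point the reacting atoms C3, C5, C7, B2, N4 and C6 form a ring of six, a boat. Our eyes go back to C3-C6 and C7-B2 there. 54% into the stretch of the path in which the bonds change, the electronic energy at B3LYP-D3(BJ)/def2-SVP in the gas phase stands at 15.1 kcal/mol above the minimum at the reactant end of the path; C3-C6 is 2.13 Å long (bond order 0.43), C7-B2 is 1.93 Å long (0.50).

From the point at 54% of that stretch the energy has 32.4 kcal/mol yet to fall to the minimum at the product end of the path. The step as a whole comes to a reaction energy of -17.3 kcal/mol between the minima at the two ends of the path, in electronic energy at B3LYP-D3(BJ)/def2-SVP in the gas phase.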